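`[CH:3]#[N+:7][NH-:9].C[C@@H](C(F)(F)F)[CH:6]=[O:1]`

The ring in which the bonds change has five atoms, C3, N7, N9, C6 and O1, and the reaction as drawn closes it: `[CH:3]#[N+:7][NH-:9].C[C@@H](C(F)(F)F)[CH:6]=[O:1]>>C[C@@H](C(F)(F)F)[C@@H:6]1[NH:9][N:7]=[CH:3][O:1]1`

The step drawn here, read from left to right, is a 1,3-dipolar cycloaddition of a nitrile imine to a carbonyl group.

Partner A is `[CH:3]#[N+:7][NH-:9]`, which bears C3, N7 and N9, and partner B is `C[C@H]([CH:6]=[O:1])C(F)(F)F`, which bears O1 and C6. In partner A, N7 carries the formal positive charge and N9 the formal negative charge, and each of C3 and N9 bears a hydrogen. In partner B, C6 is the aldehyde carbon, and its neighbour bears a methyl group and a trifluoromethyl group. Two bonds form, C3-O1 and N9-C6. The carbon-oxygen double bond O1-C6 drops to a single bond, and the triple bond C3-N7 ends up as a double bond. N7-N9 is drawn single on both sides of the arrow.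

How far apart are the reacting atoms at the transition state, and how much of the change has happened there? The optimised structure has C3-O1 at 2.15 Å and N9-C6 at 2.10 Å at the transition state. The finished ring has a C3-O1 distance of 1.37 Å at the product end of the path and an N9-C6 distance of 1.47 Å. The bond orders are of Wiberg's kind, in the IAO basis and the charges are IAO charges, at B3LYP-D3(BJ)/def2-SVP. For the bonds already present in the partners, the transition state shows a C3-N7 bond order of 2.20 at the transition state, an O1-C6 bond order of 1.60 and an N7-N9 bond order of 1.40. The two forming bonds have made 29% of their change in bond order on average, and this is an early transition state. How many stages does the path have? The path has a single stage.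

Which partner gives electrons on the way there? Partner A has given up 0.16 e of charge at the transition state, and partner B has taken up 0.16 e of charge at the transition state. As for the frontier orbitals, the gap from the HOMO of partner B to the LUMO of partner A at B3LYP-D3(BJ)/def2-SVP, 6.9 eV, is larger than the gap from the HOMO of partner A to the LUMO of partner B at B3LYP-D3(BJ)/def2-SVP, 5.2 eV.

What does it cost to bend each partner into shape? Barriers are counted from the separated molecules; unless something else is named they are given in enthalpy, in the gas phase, at ωB97M-V/def2-TZVP//B3LYP-D3(BJ)/def2-SVP. The electronic distortion energy of partner A at B3LYP-D3(BJ)/def2-SVP in the gas phase, 16.0 kcal/mol, is larger than that of partner B, 7.7 kcal/mol. Set against that cost is an electronic interaction energy of -20.6 kcal/mol between the two distorted partners at the transition state at B3LYP-D3(BJ)/def2-SVP in the gas phase. The 16.0 kcal/mol of electronic energy to distort partner A, the 7.7 kcal/mol of electronic energy to distort partner B and the electronic interaction energy of -20.6 kcal/mol between them add up to the barrier of 3.1 kcal/mol in electronic energy above the separated molecules at B3LYP-D3(BJ)/def2-SVP in the gas phase.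

How high is the barrier a chemist works against? The calculation gives a barrier of 6.1 kcal/mol in enthalpy above the separated molecules at ωB97M-V/def2-TZVP//B3LYP-D3(BJ)/def2-SVP in the gas phase. And where does the step end? It closes with a reaction energy of -53.2 kcal/mol in enthalpy between the separate, relaxed molecules of the two sides at ωB97M-V/def2-TZVP//B3LYP-D3(BJ)/def2-SVP in the gas phase.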